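The question is which bonds change in the step `CC[S@:4]([CH2:8][CH:6]=[CH2:5])=[N:1]C(C)=O>>CC[S:4][N:1](C(C)=O)[CH2:5][CH:6]=[CH2:8]`, and what barrier it has. In the reactant, S4 is a stereocentre as drawn and carries an ethyl group, the allyl chain through its methylene carbon C8, and N1, which is double-bonded to S4 and bears an acetyl group. The chain runs from C8 to the central carbon C6 and on to the terminal methylene carbon C5, with the double bond drawn between C5 and C6. The step drawn here, read from left to right, is a [2,3] rearrangement of an allyl sulfilimine to an N-allyl sulfenamide. C5-N1 forms and C8-S4 breaks in the same step. Within the chain, C6-C8 rises to a double bond and C5-C6 drops to a single bond. The sulfur-nitrogen bond, drawn double in the reactant, is drawn single in the product. In the product `[CH2:8]=[CH:6][CH2:5][N:1]([S:4]CC)C(C)=O`, N1 bears the acetyl group, S4 and the allyl chain, now attached through C5, with C8 as its terminal methylene carbon; S4 bears the ethyl group and N1. Geometries from B3LYP-D3(BJ)/def2-SVP; on them electronic energies in the gas phase, barriers from the reactant at its lowest located minimum. The barrier of this step: 23.4 kcal/mol at M06-2X/def2-TZVP; 24.7 kcal/mol at ωB97M-V/def2-TZVP; the move, +1.3 kcal/mol. In its class 70 steps are computed alike, median move +1.3 kcal/mol; the middle eight tenths reach from +0.8 kcal/mol to +1.7 kcal/mol: this step lies inside that span. The class's median added to the barrier at M06-2X/def2-TZVP estimates the barrier at ωB97M-V/def2-TZVP for a next step computed alike, 0.5 kcal/mol being the allowance: of the steps counted, eight of ten or more bear that out. Left as it stands, this step's 23.4 kcal/mol at M06-2X/def2-TZVP lies 1.3 kcal/mol from its barrier at ωB97M-V/def2-TZVP; counting the median in, the sum is 24.7 kcal/mol, the distance 0.0 kcal/mol: within the allowance. This step is one of the 70 steps counted.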